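Which groups sit on or next to the reacting atoms? The step is drawn as `[H]/N=C(C)\[C:4](C[CH2:2][CH2:7][NH2:1])=[N:9]/[H]>>[H]/N=C(/C)[C:4]1([NH2:9])C[CH2:2]1.[NH:1]=[CH2:7]`. Steps of two public data sets, computed anew, with the same pattern of forming, breaking and order-changing bonds between the same elements make up its class.

What does the reactant hold? The molecule `[H]/N=C(C)\[C:4](C[CH2:2][CH2:7][NH2:1])=[N:9]/[H]` is an open chain with two imine groups on neighbouring carbons. C4 is the carbon of one of them: it is double-bonded to N9, and N9 carries one hydrogen. The other imine carbon, joined directly to C4, carries a methyl group and a nitrogen of its own with one hydrogen. C4 also bears a chain of three methylene groups that ends in a primary amine. Along that chain come an unlabelled methylene carbon, then C2, then C7, then N1. C2 and C7 each carry two hydrogens. N1 carries two hydrogens as well, and H1 is one of them.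

Which bonds change? Two bonds form and two break. C2-C4 forms, and the N9-H1 bond forms. C7-C2 breaks, and the N1-H1 bond breaks. C4-N9 drops to a single bond, and C7-N1 rises to a double bond. The methyl group and the other imine group keep their bonds as drawn.

Which atoms take part at the saddle point? There the reacting atoms form a ring of six atoms: C4, N9, H1, N1, C7 and C2.

What comes out? The step gives two molecules, `[H]/N=C(/C)[C:4]1([NH2:9])C[CH2:2]1` and `[CH2:7]=[NH:1]`. New in the first is a three-membered ring of C4, C2 and the methylene carbon that stood between them in the chain, and C4 now bears an amino group on N9. The second is methanimine, made of C7 and N1.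

Counted from the minimum at the reactant end of the path: electronic energies, gas phase, geometries from B3LYP-D3(BJ)/def2-SVP throughout. At M06-2X/def2-TZVP this step's barrier is 77.1 kcal/mol, at ωB97M-V/def2-TZVP 78.5 kcal/mol: a move by +1.4 kcal/mol. Of its class 42 steps are computed alike: for them that move has a median of +0.7 kcal/mol, and eight of ten lie between -0.6 kcal/mol and +1.6 kcal/mol: this step lies inside that span. Add the class's median to a barrier at M06-2X/def2-TZVP: in eight of ten or more of these steps the sum lay within 1.3 kcal/mol of the barrier at ωB97M-V/def2-TZVP; on a next step of the class allow for as much. On this step itself 77.1 kcal/mol with the median added gives 77.8 kcal/mol, 0.7 kcal/mol from the 78.5 kcal/mol at ωB97M-V/def2-TZVP: within that allowance; taken as it is, the barrier at M06-2X/def2-TZVP misses that at ωB97M-V/def2-TZVP by 1.4 kcal/mol; this step is itself among the 42 steps counted.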